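`CC(=O)[CH:9]=[N+:8]=[N-:3].FC(F)(F)[C:7]#[CH:1]`

The bonds to make are C9-C1 and N3-C7, read off `CC(=O)[CH:9]=[N+:8]=[N-:3].FC(F)(F)[C:7]#[CH:1]>>CC(=O)[C@@H:9]1[N:8]=[N:3][C:7](C(F)(F)F)=[CH:1]1`. The step drawn here, read from left to right, is a 1,3-dipolar cycloaddition of a diazo compound to an alkyne.

The diazo compound `CC(=O)[CH:9]=[N+:8]=[N-:3]` brings a chain of three reacting atoms: C9, N8 and N3. C9 carries one hydrogen and an acetyl group, whose carbonyl carbon is bonded directly to C9. N8 is the middle atom of the chain and bears the formal plus charge. N3 is the end atom, bears the formal minus charge and has no substituent. The alkyne `[CH:1]#[C:7]C(F)(F)F` is terminal: C1 carries the one hydrogen, C7 carries the trifluoromethyl group, and C1-C7 is the triple bond.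

The pairing as drawn is specific. The acetyl-bearing carbon of the diazo compound bonds to the hydrogen-bearing carbon of the alkyne, and the end nitrogen bonds to the carbon with the trifluoromethyl group. C9-N8 drops to a single bond. C1-C7 drops to a double bond. N8-N3 is drawn double on both sides of the arrow. Nothing is drawn as breaking outright: each atom keeps its old neighbours, and C9, C1, N3 and C7 gain new ones.

At the saddle point, the reacting atoms C9, N8, N3, C7 and C1 form a ring of five atoms, and the acetyl carbonyl group there is s-trans to the reacting C9-N8 double bond.

The product `CC(=O)[C@H:9]1[CH:1]=[C:7](C(F)(F)F)[N:3]=[N:8]1` contains a new five-membered ring of three carbons and two nitrogens, closed by C9-C1 and N3-C7. C9 now has four single bonds, to N8, C1, its hydrogen and the acetyl group, and it is a stereocentre, drawn with one configuration. The formal charges of the diazo unit are gone.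

B3LYP-D3(BJ)/def2-SVP for energies, geometries and harmonic frequencies alike, ideal gases at 298.15 K and 1 atm each; in this class two molecules meet at the saddle point, and barriers count from the separated molecules. A Gibbs free energy of activation adds to the electronic barrier the changes in zero-point energy, thermal enthalpy and, times minus the temperature, entropy. In electronic energy 11.0 kcal/mol, in free energy 23.4 kcal/mol: this reaction's correction comes to +12.4 kcal/mol. Two molecules become one unit at the saddle point, so free motion turns into vibration: the entropy term alone comes to +11.9 kcal/mol. Over 227 counted reactions of the class: a median of +12.8 kcal/mol, +11.6 kcal/mol to +14.4 kcal/mol for four in five; here it lies inside that range. Adding 12.8 kcal/mol to the electronic barrier of each of these reactions gave the one in free energy to within 1.6 kcal/mol in at least four cases in five: the margin to keep. 11.0 kcal/mol plus 12.8 kcal/mol makes 23.8 kcal/mol; computed: 23.4 kcal/mol; the gap, 0.4 kcal/mol, lies inside the margin.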